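A: Start with the groups in the drawing: `C(=O)(OCC(c1ccccc1)([CH:9]Oc1nc(C)cc(n1)C)c1ccccc1)N(C)C.[CH2:2]=[CH:4]C#N>>[CH:4](C#N)[CH2:2][C@H:9](Oc1nc(C)cc(n1)C)C(c1ccccc1)(COC(N(C)C)=O)c1ccccc1`. C9 is the radical carbon of the substrate. It carries one hydrogen and an oxygen linked to the dimethylpyrimidine ring, and its carbon neighbour holds two phenyl rings and a methylene group bearing the carbamate. In the acrylonitrile, C4 carries the cyano group and C2 is the methylene end.

B: Which alkene carbon does C9 attack, and what changes in the bonds?

A: As drawn, C9 attacks C2. C9-C2 forms, and C2-C4 drops to a single bond. In the product, C4 is the radical carbon, beside the cyano group.

B: And the name of the step?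

A: What happens here is an addition of a carbon radical to an alkene that bears an acceptor group.

B: How long is the new bond at the saddle point, and what has happened to the alkene bond there?

A: The saddle point has C9-C2 at 2.28 Å at the transition state, beside C2-C4 measuring 1.36 Å at the saddle.

B: What are the values for the alkene bond in the reactant and the product?

A: The computation yields C2-C4 of length 1.33 Å at the reactant end, and then C2-C4 at 1.49 Å at the product end of the path. The new bond in the product stands as C9-C2 at 1.54 Å at the end of the path.

B: How high does the barrier lie?

A: On the energies: the scale is gas-phase electronic energy, from the partners' complex. The origin of energies and geometries is the neural network potential OrbMol v2. The step has a barrier that comes to 5.0 kcal/mol. The barrier is counted from one conformer and arrangement of the partners, and a lower one is not ruled out.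

B: And the product side?

A: The calculation places the step at a -25.7 kcal/mol reaction energy between the two end minima. The potential imitates ωB97M-V/def2-TZVPD.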